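Which bonds have to be made and broken in `[N-:2]=[N+:9]=[O:4].C=CC[CH:8]=[CH2:5]>>C=CC[C@@H:8]1[O:4][N:9]=[N:2][CH2:5]1`?

The step drawn here, read from left to right, is a 1,3-dipolar cycloaddition of nitrous oxide to an alkene. Two bonds have to be made: O4-C8 and N2-C5. The drawing breaks no bond outright: O4-N9 drops to a single bond, and C8-C5 drops to a single bond. On the left stands nitrous oxide, `[N-:2]=[N+:9]=[O:4]`, a chain of three atoms with N9 in the centre; N9 carries a formal positive charge and the terminal N2 a formal negative charge. Beside it stands the diene `C=CC[CH:8]=[CH2:5]`, penta-1,4-diene. C5 is its methylene end, with two hydrogens, and C8 bears one hydrogen and an allyl group. On the right stands `C=CC[C@@H:8]1[O:4][N:9]=[N:2][CH2:5]1`, with a five-membered ring that runs O4, N9, N2, C5, C8 and back to O4. N9 and N2 are joined there by a double bond, and neither carries a formal charge. C8, drawn with one configuration, is a stereocentre of the ring.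

One set of geometries, optimised at B3LYP-D3(BJ)/def2-SVP, serves both levels; a reaction energy is the difference between the separate, relaxed molecules of the two sides; electronic energies in the gas phase are used throughout. For this step the calculation gives a reaction energy of -10.4 kcal/mol at B3LYP-D3(BJ)/def2-SVP and of -14.3 kcal/mol at ωB97M-V/def2-TZVP, a shift of -3.9 kcal/mol. For this class (152 counted steps), the shift has a median of -5.0 kcal/mol, eight of ten from -6.2 kcal/mol to -3.9 kcal/mol; this step is among those counted and lies at the upper end of that span. Given a further step of the class, the class's rule gives that step's reaction energy at ωB97M-V/def2-TZVP as the one at B3LYP-D3(BJ)/def2-SVP less 5.0 kcal/mol, with a margin of 1.2 kcal/mol, as far as that span reaches from the median; what the margin covers is the shift's spread among the counted steps, not the error of either level. This step by the rule: -10.4 kcal/mol less 5.0 kcal/mol comes to -15.4 kcal/mol, where ωB97M-V/def2-TZVP gives -14.3 kcal/mol; the two values lie 1.1 kcal/mol apart, inside the margin.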